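Take the step as drawn, `CC(=O)[CH2:1][C@H:9](C(F)(F)F)[O:4][CH:6]=[O:3]>>CC(=O)/[CH:1]=[CH:9]/C(F)(F)F.[O:4]=[CH:6][OH:3]`: H1-O3 has to form, while H1-C1 and C9-O4 have to break. As drawn, from left to right, this step is an ester pyrolysis (syn elimination of an acid from a carboxylic or carbonic ester).

Read the left side atom by atom. C1 stands between the carbonyl carbon of the ketone and C9. C9 carries the trifluoromethyl group and O4, O4 is bonded to C6, and C6 bears O3 as its carbonyl oxygen. H1 starts on C1 and ends on O3. C1-C9 rises to a double bond, which gives `CC(=O)/C=C/C(F)(F)F`. O4-C6 rises to a double bond, C6-O3 drops to a single bond, and the ester group leaves as `O=CO`.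

What shape do the reacting atoms take at the saddle point? C1, H1, O3, C6, O4 and C9 form a ring of six atoms there. The shape is s-cis: the non-reacting carbonyl group on C1 has its oxygen on the same side of its bond to C1 as the forming double bond C1-C9.

This saddle point and the minima on both sides were optimised at B3LYP-D3(BJ)/def2-SVP, and PBE0-D3(BJ)/def2-TZVP and ωB97X-D/def2-TZVP are single points on those geometries. How high is the barrier at each of the three levels, and how far does each single point stand from the geometry's own level?

For the height, what follows is electronic energy at B3LYP-D3(BJ)/def2-SVP in the gas phase, with each barrier counted from the reactant at its lowest located minimum, wherever nothing else is named. The optimised saddle point comes out with a barrier that comes to 41.8 kcal/mol above the reactant at its lowest located minimum, in electronic energy at B3LYP-D3(BJ)/def2-SVP in the gas phase. The first single point on these structures yields a barrier that comes to 41.8 kcal/mol above the reactant at its lowest located minimum, in electronic energy at PBE0-D3(BJ)/def2-TZVP//B3LYP-D3(BJ)/def2-SVP in the gas phase. The second single point yields a barrier that comes to 45.4 kcal/mol above the reactant at its lowest located minimum, in electronic energy at ωB97X-D/def2-TZVP//B3LYP-D3(BJ)/def2-SVP in the gas phase.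

What separates the two ends of the step? The calculation arrives at a reaction energy of 19.7 kcal/mol between the separate, relaxed molecules of the two sides, in electronic energy at B3LYP-D3(BJ)/def2-SVP in the gas phase. The first single point yields a reaction energy of 18.0 kcal/mol between the separate, relaxed molecules of the two sides, in electronic energy at PBE0-D3(BJ)/def2-TZVP//B3LYP-D3(BJ)/def2-SVP in the gas phase. The second yields a reaction energy of 16.5 kcal/mol between the separate, relaxed molecules of the two sides, in electronic energy at ωB97X-D/def2-TZVP//B3LYP-D3(BJ)/def2-SVP in the gas phase.

Now the barriers again, level by level, in the same order. From B3LYP-D3(BJ)/def2-SVP to PBE0-D3(BJ)/def2-TZVP//B3LYP-D3(BJ)/def2-SVP the barrier, counted from the reactant at its lowest located minimum, moves by 0.0 kcal/mol: the two values count as about the same; both barriers are in electronic energy in the gas phase. From B3LYP-D3(BJ)/def2-SVP to ωB97X-D/def2-TZVP//B3LYP-D3(BJ)/def2-SVP the barrier, counted from the reactant at its lowest located minimum, rises by 3.6 kcal/mol; both barriers are in electronic energy in the gas phase.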